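Let us write up the bonds that have to be made and broken, together with the step they belong to: `C[N:2]([OH:3])[C:4](C/C=C\N)=[CH2:5]>>C/[N+:2]([O-:3])=[C:4](\C/C=C\N)[CH3:5]`. C5-H3 forms and O3-H3 breaks, so H3 passes from the oxygen to the carbon at the methylene end. In the skeleton, N2-C4 rises to a double bond and C4-C5 drops to a single bond. On the right-hand side of the arrow, N2 carries a formal positive charge and O3 a formal negative one, while C5 has become a methyl group. The methyl group on N2 and the chain on C4, with its double bond and its amino group, are drawn unchanged on both sides.

Our saddle point and the minima on both sides are optimised at B3LYP-D3(BJ)/def2-SVP, in the gas phase. Every other level we bring in is a single point on those structures. Two things are open on the board. How high is the saddle point above the reactant minimum at the level of these geometries? And how far does that number differ from level to level, for this one saddle point?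

What follows is electronic energy at B3LYP-D3(BJ)/def2-SVP in the gas phase wherever nothing else is named, with each barrier counted from the minimum at the reactant end of the path. With that on the board, the hydrogen shift costs a 23.4 kcal/mol barrier in electronic energy above the minimum at the reactant end of the path at B3LYP-D3(BJ)/def2-SVP in the gas phase. The step as a whole carries a -9.8 kcal/mol reaction energy in electronic energy between the minima at the two ends of the path at B3LYP-D3(BJ)/def2-SVP in the gas phase.

Now for the other columns. We keep the structures and the basis set and write B3LYP/def2-SVP at the head of the next column. What does the barrier come to there? On those geometries the calculation gives a 23.0 kcal/mol barrier in electronic energy above the minimum at the reactant end of the path at B3LYP/def2-SVP//B3LYP-D3(BJ)/def2-SVP in the gas phase. Beside it we write a -8.7 kcal/mol reaction energy in electronic energy between the minima at the two ends of the path at B3LYP/def2-SVP//B3LYP-D3(BJ)/def2-SVP in the gas phase. Going from B3LYP-D3(BJ)/def2-SVP to B3LYP/def2-SVP//B3LYP-D3(BJ)/def2-SVP, in electronic energy in the gas phase, moves the barrier, counted from the minimum at the reactant end of the path, by 0.3 kcal/mol, which counts as about the same.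

Next we change the functional and the basis set at once, and M06-2X/def2-TZVP heads the third column. What stands there for the barrier? We write down a 28.0 kcal/mol barrier in electronic energy above the minimum at the reactant end of the path at M06-2X/def2-TZVP//B3LYP-D3(BJ)/def2-SVP in the gas phase. For the step as a whole, the column holds a -4.4 kcal/mol reaction energy in electronic energy between the minima at the two ends of the path at M06-2X/def2-TZVP//B3LYP-D3(BJ)/def2-SVP in the gas phase. Going from B3LYP-D3(BJ)/def2-SVP to M06-2X/def2-TZVP//B3LYP-D3(BJ)/def2-SVP, in electronic energy in the gas phase, raises the barrier, counted from the minimum at the reactant end of the path, by 4.7 kcal/mol.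

One column remains. What does the barrier come to in this column? On the same geometries we arrive at a 26.6 kcal/mol barrier in electronic energy above the minimum at the reactant end of the path at ωB97M-V/def2-TZVP//B3LYP-D3(BJ)/def2-SVP in the gas phase. Beneath it goes a -4.9 kcal/mol reaction energy in electronic energy between the minima at the two ends of the path at ωB97M-V/def2-TZVP//B3LYP-D3(BJ)/def2-SVP in the gas phase. Going from B3LYP-D3(BJ)/def2-SVP to ωB97M-V/def2-TZVP//B3LYP-D3(BJ)/def2-SVP, in electronic energy in the gas phase, raises the barrier, counted from the minimum at the reactant end of the path, by 3.2 kcal/mol.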